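`C[C:8]1=[C:3](F)[CH2:5][C:2](=O)[O:7][CH2:4]1>>C[C:8]([C:3](F)=[CH2:5])=[CH2:4].O=[C:2]=[O:7]`

`COC(=O)[C:3]1=[C:8](C)[CH2:4][O:7][C:2](=O)[CH2:5]1>>COC(=O)[C:3]([C:8](C)=[CH2:4])=[CH2:5].O=[C:2]=[O:7]`

The two reactions drawn here belong to one class: read from left to right, each is a retro-hetero-Diels-Alder loss of carbon dioxide from a 3,6-dihydro-2-pyranone to a diene.

Only one thing differs between the two drawings: the group on C3, a fluorine atom in the fluoro member and a methoxycarbonyl group in the methoxycarbonyl member. Each reactant is a six-membered ring with one ring oxygen and a ring carbonyl. Going round it, C8 is double-bonded to C3, C3 is joined to the methylene C5, C5 to the carbonyl carbon C2, C2 to the ring oxygen O7, O7 to the methylene C4, and C4 back to C8, which carries a methyl group. In both members two bonds break, C5-C2 and C4-O7, and none forms. C5-C3 rises to a double bond, C8-C4 rises to a double bond, O7-C2 rises to a double bond, and C3-C8 drops to a single bond. The varied group stands on C3, an atom that keeps all its bond partners: C3 is next to C5, which loses C5-C2, and both of its ring bonds change order. The products are carbon dioxide, made of C2, O7 and the carbonyl oxygen, and a diene with C4 and C5 as methylene ends, its inner atoms C8 and C3 carrying the methyl group and the varied group.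

The kind of energy and the medium stay the same throughout: electronic energy, in the gas phase; one set of geometries, from B3LYP-D3(BJ)/def2-SVP, serves both levels; the zero of both barriers is the reactant at its lowest located minimum; no lower barrier is named where the two lie within 1.0 kcal/mol.

The fluoro member comes to a barrier of 38.5 kcal/mol at B3LYP-D3(BJ)/def2-SVP, the methoxycarbonyl member to one of 44.8 kcal/mol, a gap of 6.3 kcal/mol with the fluoro member as the lower.

The fluoro member's barrier stands at 35.8 kcal/mol and the methoxycarbonyl member's at 41.7 kcal/mol at B3LYP-D3(BJ)/def2-TZVP; the fluoro member's is the lower by 5.9 kcal/mol.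

The barriers move by -2.7 kcal/mol for the fluoro member and by -3.1 kcal/mol for the methoxycarbonyl member between B3LYP-D3(BJ)/def2-SVP and B3LYP-D3(BJ)/def2-TZVP; taken as the methoxycarbonyl member's barrier less the fluoro member's, the gap is +6.3 kcal/mol at B3LYP-D3(BJ)/def2-SVP and +5.9 kcal/mol at B3LYP-D3(BJ)/def2-TZVP, a move of 0.4 kcal/mol.

Across 387 counted pairs of 306 reactions in this class, by size, the median move is 3.0 kcal/mol for a barrier and 0.4 kcal/mol for a gap, and eight gaps of ten move by 0.8 kcal/mol or less; of the 267 pairs whose gap is called at B3LYP-D3(BJ)/def2-SVP, the order at B3LYP-D3(BJ)/def2-TZVP is the same in 244, the reverse in none and too close to call in 23; this pair is among those counted.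

When a further pair of the class is taken up, the gap at B3LYP-D3(BJ)/def2-TZVP is estimated as the gap at B3LYP-D3(BJ)/def2-SVP, plus or minus 0.8 kcal/mol in eight cases of ten; a barrier by itself moves by 3.0 kcal/mol in the median, at least twice as far as a gap (0.4 kcal/mol); none of these numbers says how accurate either level is.

With 0.4 kcal/mol, the move of this pair's gap lies within the allowance of 0.8 kcal/mol; the fluoro member has the lower barrier at B3LYP-D3(BJ)/def2-SVP and at B3LYP-D3(BJ)/def2-TZVP alike: the order holds.

How often such an estimate holds was counted on some computed cases of the class; for further cases it may hold less often.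

With the geometries unchanged, a better level, ωB97M-V/def2-TZVP, gives barriers of 43.4 kcal/mol for the fluoro member and 50.7 kcal/mol for the methoxycarbonyl member.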